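`Cc1ccc(NC(=O)N[C@H:1](c2ccccc2)[C:2](=[O:3])[NH:5][c:4]2cc(Br)cc[cH:6]2)cc1`

The same atoms, the same bonds and the same configuration at C1 stand on both sides of this step: `Cc1ccc(NC(=O)N[C@H:1](c2ccccc2)[C:2](=[O:3])[NH:5][c:4]2cc(Br)cc[cH:6]2)cc1`. The step is a turn about the bond from carbon to nitrogen in an N-aryl amide. Read the drawing from the left: a tolyl ring, a urea, then C1, which carries a phenyl ring and joins the carbonyl carbon C2. C2 holds O3 and joins N5, and N5 carries H5 and a bromophenyl ring through C4, with the bromine meta to that link. Behind the energies and structures stands OrbMol v2, a neural network potential. The turning bond is C2-N5, with O3 and C1 on its carbon end and H5 and C4 on its nitrogen end. The urea and its tolyl ring hang from C1, outside the turning part.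

Which substituent of N5 sits on the side of O3 at each end? Does N5 keep its bonds in a single plane during the turn? What happens to the bonds around C2? Does the bromophenyl ring stay put? OrbMol v2 approximates ωB97M-V/def2-TZVPD.

Take the torsions first, reading each around the carbonyl. The side of O3 is held by C4 in the form it leaves and by H5 in the form it reaches. The torsion angle O3-C2-N5-H5 goes from about 175° through 68° in the transition state to about 5°. At the transition state the torsion angle O3-C2-N5-C4 comes to -66°; it is about 0° in the form it leaves and about 175° in the form it reaches. At the saddle point both groups on N5 lean toward O3, one on each face of the carbonyl plane. Now the bonds and the nitrogen. C2-N5 runs from 1.36 Å in the form it leaves to 1.44 Å at the saddle and to 1.36 Å in the form it reaches. The angle sum at N5 reads about 345° at the saddle point, against 360° in the form it leaves and 359° in the form it reaches. At the transition state C2-C1 reads 1.51 Å; it is 1.54 Å in the form it leaves and 1.53 Å in the form it reaches. At the transition state C2-O3 comes to 1.20 Å; it is 1.22 Å in the form it leaves and 1.22 Å in the form it reaches. The aryl ring answers the last question. The group joined through N5-C4 turns as well. The tilt about N5-C4, counted from flat, moves from about 10° through about 30° at the saddle point to about 75°.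

Then the energies. The measure is gas-phase electronic energy, from the starting minimum. The path over the saddle costs a barrier of 17.4 kcal/mol. A single initial conformer lies behind the barrier. The end minus the start is 0.9 kcal/mol, too little to call one the lower. Just one of the two paths over the top was followed.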